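Which bonds have to be made and broken in `CC(=O)O/[CH:9]=[CH:8]/[CH:6]=[CH2:3].FC[CH:2]=[O:4]>>CC(=O)O[C@@H:9]1[CH:8]=[CH:6][CH2:3][O:4][C@H:2]1CF`? C9-C2 forms, and C3-O4 forms. C2-O4 drops to a single bond, C9-C8 drops to a single bond, C6-C3 drops to a single bond, and C8-C6 rises to a double bond. The drawn product holds a ring of six atoms: C9, C8, C6, C3, O4 and C2. At the transition state the reacting atoms form a ring of six atoms, and its shape is exo. As drawn, from left to right, this step is a hetero-Diels-Alder reaction of a diene with a heterodienophile.

How high is the barrier of this step, and which number deserves that name? Does the answer depend on the kind of energy, on the level of theory, on the medium? A sceptic fixes the terms before accepting any figure. The setting, unless another is named: electronic energy, ωB97M-V/def2-TZVP//B3LYP-D3(BJ)/def2-SVP, the gas phase, with a barrier measured from the separated molecules. On those terms the calculation has a barrier of 24.8 kcal/mol in electronic energy above the separated molecules at ωB97M-V/def2-TZVP//B3LYP-D3(BJ)/def2-SVP in the gas phase.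

Now, what do the vibrations of the nuclei add to that bare figure? The next entry is a barrier of 27.3 kcal/mol in electronic energy with zero-point energy above the separated molecules at ωB97M-V/def2-TZVP//B3LYP-D3(BJ)/def2-SVP in the gas phase. Thermal terms bring the following entry, a barrier of 26.0 kcal/mol in enthalpy above the separated molecules at ωB97M-V/def2-TZVP//B3LYP-D3(BJ)/def2-SVP in the gas phase.

The free energy of activation is the free-energy difference between the transition state and the reactants in their standard state, the quantity that enters the rate constant. The harmonic treatment yields a barrier of 41.6 kcal/mol in free energy (harmonic, 1 atm) above the separated molecules at ωB97M-V/def2-TZVP//B3LYP-D3(BJ)/def2-SVP in the gas phase. What of the low modes, the part of that treatment most open to question? Their treatment after Grimme yields a barrier of 41.6 kcal/mol in free energy (low modes after Grimme, 1 atm) above the separated molecules at ωB97M-V/def2-TZVP//B3LYP-D3(BJ)/def2-SVP in the gas phase. And the standard state, which is a choice of convention? The harmonic figure becomes a barrier of 39.7 kcal/mol in free energy (harmonic, 1 M) above the separated molecules at ωB97M-V/def2-TZVP//B3LYP-D3(BJ)/def2-SVP in the gas phase. With the low modes after Grimme, the figure is a barrier of 39.7 kcal/mol in free energy (low modes after Grimme, 1 M) above the separated molecules at ωB97M-V/def2-TZVP//B3LYP-D3(BJ)/def2-SVP in the gas phase.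

Is the electronic figure tied to one functional and one basis set? Here the geometries stay and only the level changes. The barrier in electronic energy above the separated molecules in the gas phase, always with the saddle point and the minima on both sides as optimised at B3LYP-D3(BJ)/def2-SVP, comes to 17.7 kcal/mol at B3LYP-D3(BJ)/def2-SVP, 23.5 kcal/mol at B3LYP-D3(BJ)/def2-TZVP, 24.5 kcal/mol at M06-2X/def2-TZVP, 25.4 kcal/mol at ωB97X-D/6-311+G(d,p) and 24.8 kcal/mol at ωB97M-V/def2-TZVP. How far does each level stand from the one that made the geometries? Set against B3LYP-D3(BJ)/def2-SVP, B3LYP-D3(BJ)/def2-TZVP//B3LYP-D3(BJ)/def2-SVP raises the barrier, counted from the separated molecules, by 5.8 kcal/mol; both barriers are in electronic energy in the gas phase. Next, set against B3LYP-D3(BJ)/def2-SVP, M06-2X/def2-TZVP//B3LYP-D3(BJ)/def2-SVP raises the barrier, counted from the separated molecules, by 6.8 kcal/mol; both barriers are in electronic energy in the gas phase. Finally, set against B3LYP-D3(BJ)/def2-SVP, ωB97X-D/6-311+G(d,p)//B3LYP-D3(BJ)/def2-SVP raises the barrier, counted from the separated molecules, by 7.7 kcal/mol; both barriers are in electronic energy in the gas phase.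

One question about the surroundings remains: what does a continuum medium do to the barrier? The barrier, counted from the separated molecules, rises by 2.2 kcal/mol on the way from the gas phase into a conductor-like polarizable continuum model of acetonitrile, at B3LYP-D3(BJ)/def2-SVP, in electronic energy. With the second model of that solvent, the barrier, counted from the separated molecules, rises by 1.6 kcal/mol on the way from the gas phase into the SMD (solvation model based on density) continuum model of acetonitrile, at B3LYP-D3(BJ)/def2-SVP, in electronic energy. Turning to the other solvent, the barrier, counted from the separated molecules, rises by 1.2 kcal/mol on the way from the gas phase into a conductor-like polarizable continuum model of toluene, at B3LYP-D3(BJ)/def2-SVP, in electronic energy. With its second model, the barrier, counted from the separated molecules, moves by 0.9 kcal/mol on the way from the gas phase into the SMD (solvation model based on density) continuum model of toluene, at B3LYP-D3(BJ)/def2-SVP, in electronic energy: the two values count as about the same.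

And where does the step lead? The calculation returns a -22.0 kcal/mol reaction energy in electronic energy between the minima at the two ends of the path at B3LYP-D3(BJ)/def2-SVP in the gas phase. It also returns a -25.2 kcal/mol reaction energy in electronic energy between the minima at the two ends of the path at ωB97M-V/def2-TZVP//B3LYP-D3(BJ)/def2-SVP in the gas phase.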